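Notes to self, starting with what sits at the reacting atoms in `FC(F)(F)C[CH2:9][N+:4]#[C-:1]>>FC(F)(F)C[CH2:9][C:1]#[N:4]`. As drawn, from left to right, this step is a rearrangement of an isocyanide to a nitrile. C9 is a methylene carbon: it has two hydrogens, a bond to N4 and a bond to a second methylene carbon that carries no label. That second methylene holds the trifluoromethyl group, so the trifluoromethyl carbon stands two bonds from C9. Reading along the chain from that end gives the trifluoromethyl group, the unlabelled methylene, C9, N4 and C1. N4 is the inner atom of the isocyanide group: it is bonded to C9 and to C1 and carries the formal positive charge. C1 is the terminal atom: its one neighbour is N4, it bears no hydrogen, and the formal negative charge is drawn on it. The molecule as a whole is neutral. Two bonds change: C9-C1 forms and C9-N4 breaks. The carbon-nitrogen triple bond is drawn on both sides of the arrow, and so are the three carbon-fluorine bonds. C9 keeps its two hydrogens and its bond to the neighbouring methylene. Reactant and product are isomers, with the same atoms in a different order at the end of the chain. What is new in `[N:4]#[C:1][CH2:9]CC(F)(F)F` is the C9-C1 bond: C1 now bears C9 and N4, N4 is the terminal atom with C1 as its one neighbour, and the drawn formal charges are gone. In this class one molecule passes through the saddle point; level, geometries and harmonic frequencies: B3LYP-D3(BJ)/def2-SVP, gas phase; both barriers count from the reactant at its lowest located minimum. Added here is the change in zero-point energy, the energy that a molecule's vibrations keep even at absolute zero. This reaction's barrier: 43.9 kcal/mol in electronic energy, 42.1 kcal/mol with zero-point energy; the correction is -1.8 kcal/mol. In the 192 reactions counted for this class the median correction is -1.6 kcal/mol, four in five from -1.8 kcal/mol to -1.6 kcal/mol. Taking 1.6 kcal/mol off the electronic barrier of each of these reactions gave the one with zero-point energy to within 0.2 kcal/mol in at least four cases in five: the margin to keep. 43.9 kcal/mol less 1.6 kcal/mol leaves 42.3 kcal/mol; computed: 42.1 kcal/mol; the gap, 0.2 kcal/mol, lies inside the margin.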